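A: Start from the reactant, `C/[C:5](N)=[N:7]/[C:3](C)(C)[N:9](C)C`. C5 carries a methyl group and an amino group and is doubly bonded to N7. N7 is singly bonded to C3, and C3 holds two methyl groups and the dimethylamino nitrogen N9.

B: And the product?

A: `C[C:5](N)([N:7]=[C:3](C)C)[N:9](C)C`. The dimethylamino group now sits on C5, beside the methyl and the amino group, and C3 keeps only its two methyl groups and N7.

B: Then read off the bonds.

A: N9-C5 forms and C3-N9 breaks. C5-N7 drops to a single bond, while C3-N7 rises to a double bond. The dimethylamino group moves from one neighbour of N7 to the other.

B: What do the reacting atoms look like at the saddle point?

A: C3, N7, C5 and N9 form a ring of four atoms there. The saddle point and the minima on both sides were optimised at B3LYP-D3(BJ)/def2-SVP.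

B: How high is the barrier, and how does the number differ at the other levels? State the convention before any number.

A: Here energies are given in electronic energy at B3LYP-D3(BJ)/def2-SVP in the gas phase, unless something else is named, and a barrier is counted from the minimum at the reactant end of the path. For the migration the optimised structures yield a barrier in electronic energy above the minimum at the reactant end of the path at B3LYP-D3(BJ)/def2-SVP in the gas phase that comes to 61.0 kcal/mol.

B: And the product end of the path?

A: There the calculation finds a reaction energy of 14.1 kcal/mol in electronic energy between the minima at the two ends of the path at B3LYP-D3(BJ)/def2-SVP in the gas phase.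

B: Now take away the dispersion term.

A: That single point has a barrier in electronic energy above the minimum at the reactant end of the path at B3LYP/def2-SVP//B3LYP-D3(BJ)/def2-SVP in the gas phase that comes to 62.4 kcal/mol. Put as a shift, at B3LYP-D3(BJ)/def2-SVP, in electronic energy, the D3(BJ) dispersion term lowers the barrier, counted from the minimum at the reactant end of the path, by 1.4 kcal/mol.

B: Its reaction energy?

A: The two minima are separated by a reaction energy of 13.7 kcal/mol in electronic energy between the minima at the two ends of the path at B3LYP/def2-SVP//B3LYP-D3(BJ)/def2-SVP in the gas phase.

B: Next level, with the other basis set.

A: For the same migration comes a barrier in electronic energy above the minimum at the reactant end of the path at M06-2X/def2-TZVP//B3LYP-D3(BJ)/def2-SVP in the gas phase that comes to 59.3 kcal/mol. As for the shift, set against B3LYP-D3(BJ)/def2-SVP, M06-2X/def2-TZVP//B3LYP-D3(BJ)/def2-SVP lowers the barrier, counted from the minimum at the reactant end of the path, by 1.7 kcal/mol, both in electronic energy in the gas phase.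

B: And between the minima?

A: This level has a reaction energy of 12.9 kcal/mol in electronic energy between the minima at the two ends of the path at M06-2X/def2-TZVP//B3LYP-D3(BJ)/def2-SVP in the gas phase.

B: What does the remaining level say?

A: For the two ends of the path it has a reaction energy of 12.6 kcal/mol in electronic energy between the minima at the two ends of the path at ωB97M-V/def2-TZVP//B3LYP-D3(BJ)/def2-SVP in the gas phase. The passage over the four-atom ring costs a barrier in electronic energy above the minimum at the reactant end of the path at ωB97M-V/def2-TZVP//B3LYP-D3(BJ)/def2-SVP in the gas phase that comes to 57.9 kcal/mol.

B: And its shift?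

A: In the comparison, set against B3LYP-D3(BJ)/def2-SVP, ωB97M-V/def2-TZVP//B3LYP-D3(BJ)/def2-SVP lowers the barrier, counted from the minimum at the reactant end of the path, by 3.1 kcal/mol, both in electronic energy in the gas phase.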